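In the reaction as drawn, `C[SiH:5](C)[CH2:1]/[CH:6]=[CH:3]/OC(F)(F)F>>C[SiH:5](C)[C@H:3](OC(F)(F)F)[CH:6]=[CH2:1]`, three carbon atoms and one silicon atom carry the change, and the groups on them can be read directly from the labels. Si5 bears two methyl groups and one hydrogen, and in the reactant `C[SiH:5](C)[CH2:1]/[CH:6]=[CH:3]/OC(F)(F)F` its fourth bond goes to C1, a methylene carbon with two hydrogens. C1 is joined to C6, which carries one hydrogen besides its two carbon neighbours. C6 is double-bonded to C3, and C3 carries one hydrogen and the trifluoromethoxy group, attached through its oxygen. The double bond is drawn trans, with C1 on one side and the oxygen on C3 across from it.

The step drawn here, read from left to right, is a 1,3-silyl shift of an allylsilane.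

Read from the labels, the silicon group leaves one end of the three-carbon chain and arrives at the other. The new bond Si5-C3 forms at the carbon that holds the trifluoromethoxy group, and Si5-C1 breaks at the methylene end. Within the chain, C1-C6 rises to a double bond and C6-C3 drops to a single bond. In the product `[CH2:1]=[CH:6][C@@H:3](OC(F)(F)F)[SiH:5](C)C`, C1 and C6 make up a terminal vinyl group, with C1 as its methylene end. C3 now holds four different substituents: the dimethylsilyl group through Si5, the trifluoromethoxy group, the vinyl group through C6, and one hydrogen. The product is drawn with one defined configuration at this stereocentre, a kind of centre that the reactant lacks. The substituents themselves pass through the step unchanged: the two methyl groups and the hydrogen stay on Si5, and the trifluoromethoxy group stays on C3. Reactant and product are isomers, and the step neither adds nor removes an atom. Silicon and oxygen, attached to carbons at opposite ends of the chain in the reactant, are bonded to the same carbon, C3, in the product.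

At B3LYP-D3(BJ)/def2-SVP in the gas phase: electronic energies, counted from the minimum at the reactant end of the path; a bond's progress is the share made of its change in Wiberg bond order between the path's two ends. The barrier comes to 53.9 kcal/mol, the reaction energy to +3.8 kcal/mol. The saddle point in numbers: Si5-C3 2.35 Å (bond order 0.24) and Si5-C1 2.38 Å (bond order 0.23). There the two forming and breaking bonds have come 52% of their way on the mean; in its class, 45 steps computed alike, the median is 52% and eight of ten lie between 50% and 54%: this step lies inside that span. Cut in two at their median reaction energy, +4.2 kcal/mol, these steps part so: the less uphill half has its saddle points at a median of 51%, the other half at 53%: in this class the bonds have come less far at the saddle points of the less uphill steps; this step is of the less uphill half. Its class beside two others computed alike, in the order of their median reaction energies; each gives that median and the median of how far the bonds have come at the saddle points: 32 steps of the kind an uncatalysed four-centre hydrosilylation of a carbonyl group: -36.1 kcal/mol, 42%; 245 steps of the kind a [2+2] cycloaddition of two ketenes to a 4-alkylidene beta-lactone (the diketene type): -30.7 kcal/mol, 33%; this step's own class, 45 steps: +4.2 kcal/mol, 52%. In 0 of every 100 steps of this step's class the bond that stands in Si5-C3's place is further along at the saddle point than the one in Si5-C1's, in 100 the other way round; in 0 the two are level or no call can be made; in this step Si5-C1 is the further along. On a next step of this step's class allow for 2 points to either side of the class's median: eight of ten or more of its steps lie within that; less far the less uphill that next step is.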